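`O=[CH:5][C@@H:1]1C[C@@H:8]1[OH:3]`

Look at the ring of atoms in which the bonds change: C1, C5, O3 and C8. At the saddle point these four reacting atoms close into a ring of four. Where do they sit in the starting molecule `O=[CH:5][C@@H:1]1C[C@@H:8]1[OH:3]`? C1 and C8 are neighbours in the three-membered carbon ring. C1 carries the aldehyde carbon C5, and C8 carries the hydroxyl oxygen O3.

What has to happen? Read it off the whole step, `O=[CH:5][C@@H:1]1C[C@@H:8]1[OH:3]>>C1[CH:8]=[CH:1]1.O=[CH:5][OH:3]`. O3-C5 forms. C1-C5 breaks. O3-C8 breaks. C8-C1, drawn single at the start, rises to a double bond. The hydroxyl oxygen thus passes from the ring carbon to the aldehyde carbon, and the aldehyde carbon leaves its own ring carbon. Two molecules come out: `C1=CC1`, which keeps the three ring carbons, and `O=[CH:5][OH:3]`, which takes C5 and both oxygen atoms with it.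

You now need a convention before any energy is named. Here it is: energies are given in electronic energy at B3LYP-D3(BJ)/def2-SVP in the gas phase, unless something else is named, and a barrier is counted from the minimum at the reactant end of the path. The saddle point and the minima on both sides of it were optimised at B3LYP-D3(BJ)/def2-SVP, and every other level is a single point on those geometries.

Two questions stay open. How high is the climb to this four-membered arrangement? And how much does that number move when you change the level?

Take the heights one functional after another. On these structures, with the saddle point and the minima on both sides kept as optimised at B3LYP-D3(BJ)/def2-SVP, the barrier in electronic energy above the minimum at the reactant end of the path in the gas phase comes to 80.2 kcal/mol at B3LYP/def2-SVP, 83.5 kcal/mol at M06-2X/def2-TZVP and 79.8 kcal/mol at B3LYP-D3(BJ)/def2-SVP.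

And the products, where do they lie against the reactant? For the geometry's own level the calculation gives a reaction energy of 32.2 kcal/mol in electronic energy between the minima at the two ends of the path at B3LYP-D3(BJ)/def2-SVP in the gas phase. Without the correction term in the functional's name it gives a reaction energy of 30.9 kcal/mol in electronic energy between the minima at the two ends of the path at B3LYP/def2-SVP//B3LYP-D3(BJ)/def2-SVP in the gas phase. For the other functional with its own basis set it gives a reaction energy of 31.4 kcal/mol in electronic energy between the minima at the two ends of the path at M06-2X/def2-TZVP//B3LYP-D3(BJ)/def2-SVP in the gas phase.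

Now set each barrier against that of the geometry's own level, in the same order. What does the calculation give for the nearest relative? Here, going from B3LYP-D3(BJ)/def2-SVP to B3LYP/def2-SVP//B3LYP-D3(BJ)/def2-SVP, in electronic energy in the gas phase, moves the barrier, counted from the minimum at the reactant end of the path, by 0.3 kcal/mol, which counts as about the same. And for the other functional? There, going from B3LYP-D3(BJ)/def2-SVP to M06-2X/def2-TZVP//B3LYP-D3(BJ)/def2-SVP, in electronic energy in the gas phase, raises the barrier, counted from the minimum at the reactant end of the path, by 3.6 kcal/mol.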